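What has to be made and what has to give way in `Br[c:1]1o[cH:7][cH:9][cH:2]1.O=C1C=CC(=O)[CH:3]=[C:5]1Br>>O=C1C=CC(=O)[C@@H:3]2[C@H:7]3O[C@:1](Br)([CH:2]=[CH:9]3)[C@:5]12Br`? Two bonds form, C1-C5 and C7-C3. C5-C3 drops to a single bond, as do C1-C2 and C9-C7, and C2-C9 rises to a double bond. C1 and C5 each keep their bromine, the oxygen joins C1 and C7, and C5 and C3 belong to a six-membered ring with two carbonyl groups. The step drawn here, read from left to right, is a Diels-Alder reaction. The transition state in the calculation is endo, and its reacting atoms form a ring of six atoms.

A sceptic stops at the words "the barrier". Above what is it counted, and in which kind of energy? How high is it then, and how far does the number move when either choice changes?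

The terms of the count have to come before any number: energies are given in electronic energy at ωB97M-V/def2-TZVP//B3LYP-D3(BJ)/def2-SVP in the gas phase and a barrier is counted from the separated molecules, unless something else is named. In the calculation the saddle point carries a barrier of 17.3 kcal/mol at ωB97M-V/def2-TZVP//B3LYP-D3(BJ)/def2-SVP in the gas phase, in electronic energy, above the separated molecules.

What do the vibrations do to this number? Zero-point energy is the vibrational energy that a molecule retains even in its ground state. With this term the count comes to a barrier of 18.1 kcal/mol at ωB97M-V/def2-TZVP//B3LYP-D3(BJ)/def2-SVP in the gas phase, in electronic energy with zero-point energy, above the separated molecules. The barrier, counted from the separated molecules, moves by 0.8 kcal/mol when electronic energy with zero-point energy takes the place of electronic energy at B3LYP-D3(BJ)/def2-SVP in the gas phase: the two values count as about the same.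

And enthalpy? The computed value is a barrier of 17.7 kcal/mol at ωB97M-V/def2-TZVP//B3LYP-D3(BJ)/def2-SVP in the gas phase, in enthalpy, above the separated molecules. The barrier, counted from the separated molecules, moves by 0.4 kcal/mol when enthalpy takes the place of electronic energy at B3LYP-D3(BJ)/def2-SVP in the gas phase: the two values count as about the same.

Free energy is the next thing to ask about. Here the saddle point stands at a barrier of 32.2 kcal/mol at ωB97M-V/def2-TZVP//B3LYP-D3(BJ)/def2-SVP in the gas phase, in free energy (harmonic, 1 atm), above the separated molecules. The barrier, counted from the separated molecules, rises by 14.9 kcal/mol when free energy (harmonic, 1 atm) takes the place of electronic energy at B3LYP-D3(BJ)/def2-SVP in the gas phase.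

What of the low modes? Their treatment brings a barrier of 32.8 kcal/mol at ωB97M-V/def2-TZVP//B3LYP-D3(BJ)/def2-SVP in the gas phase, in free energy (low modes after Grimme, 1 atm), above the separated molecules.

And the standard state? The harmonic treatment then comes to a barrier of 30.3 kcal/mol at ωB97M-V/def2-TZVP//B3LYP-D3(BJ)/def2-SVP in the gas phase, in free energy (harmonic, 1 M), above the separated molecules, and the other treatment of the low modes comes to a barrier of 30.9 kcal/mol at ωB97M-V/def2-TZVP//B3LYP-D3(BJ)/def2-SVP in the gas phase, in free energy (low modes after Grimme, 1 M), above the separated molecules.

One choice remains open: the zero. The two molecules can form a complex, and that minimum is a starting point of its own. Counted from it, the saddle point carries a barrier of 24.3 kcal/mol at ωB97M-V/def2-TZVP//B3LYP-D3(BJ)/def2-SVP in the gas phase, in electronic energy, above the complex of the two partners. The free energy from the same start is a barrier of 26.8 kcal/mol at ωB97M-V/def2-TZVP//B3LYP-D3(BJ)/def2-SVP in the gas phase, in free energy (harmonic, 1 M), above the complex of the two partners. How far apart do the two zeros lie? Counted from the complex of the two partners the barrier in electronic energy at B3LYP-D3(BJ)/def2-SVP in the gas phase is 9.9 kcal/mol higher than counted from the separated molecules. One caution: in a basis of this size each partner borrows the other's basis functions once the two are close, which lowers the complex and the transition state by a few kcal/mol against the separated molecules (basis-set superposition).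

Where does the step lead? The path spans a 4.3 kcal/mol reaction energy at B3LYP-D3(BJ)/def2-SVP in the gas phase, in electronic energy, between the minima at the two ends of the path. The step also shows a -4.3 kcal/mol reaction energy at ωB97M-V/def2-TZVP//B3LYP-D3(BJ)/def2-SVP in the gas phase, in electronic energy, between the minima at the two ends of the path.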